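Look for the ring of five reacting atoms in `CC(C)(C)[S@:6](=O)[O:5][CH2:8][C:2](C)=[CH2:7]>>CC(C)(C)[S:6](=O)([CH2:7][C:2](C)=[CH2:8])=[O:5]`: S6, O5, C8, C2 and C7. The step drawn here, read from left to right, is a [2,3] rearrangement of an allyl sulfinate to an allyl sulfone. On the left, S6 carries a tert-butyl group, a second oxygen and O5. O5 is joined to the methylene carbon C8, and C8 is joined to C2, which bears a methyl group and a double bond to the methylene end C7. On the right, S6 is joined to C7. So C7-S6 forms and C8-O5 breaks. In the same step, C7-C2 drops to a single bond, C2-C8 rises to a double bond and O5-S6 rises to a double bond.

Does the path run straight from reactant to product, or does something sit in between? In the calculation, the path runs in one stage. How long are the two reacting bonds at the saddle point? The optimised structure has lengths of 2.56 Å for C7-S6 and 2.09 Å for C8-O5 at the transition state. For scale, the path starts with a C8-O5 distance of 1.43 Å at the reactant end of the path and finishes with a C7-S6 distance of 1.84 Å at the product end of the path.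

Next, the bonding itself: by bond order is meant the Wiberg bond order in the IAO basis, by charge the IAO charge, at B3LYP-D3(BJ)/def2-SVP. How far has each bond come, and does sulfur take hold of C7 before oxygen lets go of C8? C8-O5 has made 64% of its change in bond order at the transition state, and C7-S6 has made 28% of its change in bond order. As for the sequence, along the path C7-S6 lags behind C8-O5. The two carbon-carbon bonds of the ring show a bond order of 1.41 for C2-C8 at the transition state and a bond order of 1.48 for C7-C2.

Which end takes up the electrons as C8-O5 opens? O5 holds -0.57 e on O5 at the reactant end of the path, then -0.76 e on O5 at the transition state. S6 holds 1.18 e on S6 at the reactant end of the path, then 1.37 e on S6 at the transition state.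

Where between reactant and product does the saddle point lie? The two forming and breaking bonds have made 46% of their change in bond order on average, and the transition state is central.

How high is the climb, and where does the step end? Here the level is ωB97M-V/def2-TZVP//B3LYP-D3(BJ)/def2-SVP in the gas phase, energies are told in electronic energy with zero-point energy and a barrier is measured from the minimum at the reactant end of the path, save where something else is named. The calculation gives a barrier that comes to 35.6 kcal/mol in electronic energy with zero-point energy above the minimum at the reactant end of the path at ωB97M-V/def2-TZVP//B3LYP-D3(BJ)/def2-SVP in the gas phase. The computed step ends with a reaction energy that comes to -9.5 kcal/mol in electronic energy with zero-point energy between the minima at the two ends of the path at ωB97M-V/def2-TZVP//B3LYP-D3(BJ)/def2-SVP in the gas phase.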